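The reactant `O=[C:4]1[CH2:6][C@H:7](OC(F)(F)F)[CH2:9]1` has a carbonyl oxygen on C4 and a trifluoromethoxy group on C7, with C6 and C9 as its methylene carbons. The whole step as drawn is `O=[C:4]1[CH2:6][C@H:7](OC(F)(F)F)[CH2:9]1>>O=[C:4]=[CH2:6].FC(F)(F)O[CH:7]=[CH2:9]`. As drawn, from left to right, this step is a [2+2] cycloreversion of a cyclobutanone to a ketene and an alkene. The reactant is one molecule, a ketone with a single four-membered ring of carbon atoms. Two molecules stand on the product side, the ketene `[CH2:6]=[C:4]=O` and the alkene `[CH2:9]=[CH:7]OC(F)(F)F`, and neither of them has a ring. Two bonds break, C6-C7 and C9-C4. No bond forms between atoms that are unbonded in the reactant; what is new on the product side is a second bond within each of two existing connections. C6-C4 rises to a double bond, and with the oxygen on C4 this pair makes up the ketene, in which C4 carries two double bonds. C7-C9 rises to a double bond, and this pair with the trifluoromethoxy group makes up the alkene. C6 and C9 each become the terminal carbon of a double bond, C6 in the ketene and C9 in the alkene. C7 bears one hydrogen, C4 none. The three fluorine atoms sit on the carbon attached to the oxygen on C7, three bonds from that ring atom. In this class one molecule becomes two; for both reaction energies the reactant side's energy is taken off the product side's: a difference between the separate, relaxed molecules of the two sides; everything here is at B3LYP-D3(BJ)/def2-SVP in the gas phase, the geometries and harmonic frequencies too. A correction of -4.8 kcal/mol leads from this step's reaction energy of 27.6 kcal/mol in electronic energy to 22.8 kcal/mol with zero-point energy. Zero-point energy is what vibrations hold even at absolute zero; two molecules made from one have fewer vibrations together than the one had. Over 8,144 computed steps of every class in which one molecule becomes two (up to 24 non-hydrogen atoms), the correction has a median of -3.8 kcal/mol, and four in five lie between -5.0 kcal/mol and -2.4 kcal/mol; without a class to go by, the estimate is the electronic reaction energy less 3.8 kcal/mol, give or take 1.4 kcal/mol. Within the class, over 53 counted steps, the correction has its median at -4.6 kcal/mol; -5.0 kcal/mol to -4.4 kcal/mol holds four of five; the step told here stands inside that range. The reaction energy with zero-point energy of a further step of this class is estimated by its electronic reaction energy less 4.6 kcal/mol, the margin being 0.4 kcal/mol, that range's farthest reach from its median; both margins are on the correction between the two kinds of energy, neither on the level's own error. Worked on this step, the rule by the count of molecules gives 23.8 kcal/mol; computed: 22.8 kcal/mol; 1.0 kcal/mol apart, inside the count's margin of 1.4 kcal/mol. The class's rule, worked likewise: 27.6 kcal/mol less 4.6 kcal/mol gives 23.0 kcal/mol, 0.2 kcal/mol from the computed 22.8 kcal/mol, inside the class's margin of 0.4 kcal/mol; here the class's rule comes nearer.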